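`C[C@:7]12[CH:1]=[CH:5][C@H:11]([C:6](=O)[O:9]1)[CH:2]=[C:10]2CO>>C[c:7]1[cH:1][cH:5][cH:11][cH:2][c:10]1CO.O=[C:6]=[O:9]`

`CS[C:10]1=[CH:2][C@H:11]2[CH:5]=[CH:1][C@:7]1(C)[O:9][C:6]2=O>>CS[c:10]1[c:7](C)[cH:1][cH:5][cH:11][cH:2]1.O=[C:6]=[O:9]`

Read from left to right, both reactions drawn here are of one class: each is a retro-Diels-Alder loss of carbon dioxide from the bicyclic adduct of a 2-pyrone and an alkyne.

The hydroxymethyl member and the methylthio member differ only in the group on C10, which is hydroxymethyl in one reactant and methylthio in the other. Everything else in the two reactants is identical. Each reactant is a six-membered carbon ring, made up of C7, C1, C5, C11, C2 and C10, with double bonds at C5-C1 and C2-C10. A lactone bridge of O9 and C6 spans this ring between C7 and C11. C7 carries a methyl group, C11 a hydrogen and C6 a carbonyl oxygen. In both reactions the same two bonds break, C11-C6 and C7-O9, and no bond forms between atoms that were apart. O9-C6 rises to a double bond, and C6 and O9, with the carbonyl oxygen, make up carbon dioxide, one of the two products of each reaction. The six ring carbons stay joined and make up the benzene ring of the other product, with the methyl group on C7 and the varied group on C10. C10 belongs to neither breaking bond. It is directly bonded to C7, an atom that loses its bond to O9.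

Which barrier is the lower is said only for gaps over 1.0 kcal/mol; the zero of both barriers is the reactant at its lowest located minimum; each structure is optimised at B3LYP-D3(BJ)/def2-SVP, and the harmonic frequencies are computed on it at the same level; the level and the medium stay the same throughout: B3LYP-D3(BJ)/def2-SVP, in the gas phase; 298.15 K and 1 atm, ideal gas, are the conditions of the free energies.

The barriers in electronic energy are 11.9 kcal/mol for the hydroxymethyl member and 14.0 kcal/mol for the methylthio member, a gap of 2.1 kcal/mol with the hydroxymethyl member as the lower.

In free energy, the hydroxymethyl member has a barrier of 10.0 kcal/mol and the methylthio member one of 11.9 kcal/mol; between the two lies a gap of 1.9 kcal/mol, the hydroxymethyl member being the lower.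

From electronic energy to free energy the hydroxymethyl member's barrier moves by -1.9 kcal/mol and the methylthio member's by -2.1 kcal/mol; the gap between the two, counted as the methylthio member's barrier less the hydroxymethyl member's, changes from +2.1 kcal/mol to +1.9 kcal/mol, by 0.2 kcal/mol.

Across 329 counted pairs of 247 reactions in this class, the sizes of the moves have these medians: 1.9 kcal/mol for a barrier, 0.2 kcal/mol for a gap; for eight of ten gaps the move is 0.4 kcal/mol or less; of the 129 pairs whose gap is called in electronic energy, the order in free energy is the same in 103, the reverse in none and too close to call in 26; the class's count takes in this pair too.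

For a further pair of this class, the gap in free energy is estimated as the gap in electronic energy, plus or minus 0.4 kcal/mol in eight cases of ten; a single barrier is another matter: its median move, 1.9 kcal/mol, is at least twice the gap's, 0.2 kcal/mol; none of these numbers says how accurate the harmonic treatment is.

For this pair the gap's move is 0.2 kcal/mol: within the 0.4 kcal/mol that covers eight cases of ten; the pair's order holds: the hydroxymethyl member has the lower barrier in electronic energy and in free energy.

How often such an estimate holds was counted on some computed cases of the class; for further cases it may hold less often.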